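Consider the reaction as drawn, `C=C/[CH:8]=[N+:5](\C)[CH2-:1].C/[CH:4]=[CH:2]/CO>>C=C[C@H:8]1[N:5](C)[CH2:1][C@@H:4](C)[C@@H:2]1CO`. In the three-atom unit C8, N5, C1 of `C=C/[CH:8]=[N+:5](\C)[CH2-:1]`, C8 carries a vinyl group, N5 carries a methyl group and C1 is a bare methylene end. In the alkene `C/[CH:4]=[CH:2]/CO`, C4 carries a methyl group and C2 a hydroxymethyl group. C8-C2 and C1-C4 form and close a ring of five atoms, while C8-N5 and C2-C4 each drop to a single bond. The second member, `[CH2-:1]/[N+:5](C)=[CH:8]/CC`, has an ethyl group on C8 in place of the vinyl group. The change therefore sits directly on an atom that gains a bond.

The forecaster reasoned that an alkene bearing only alkyl-type groups would be a poor acceptor and that the filled orbital of the dipole would have to donate into the empty orbital of the alkene. An ethyl group was expected to leave the electron density of the dipole on C1 and C8. A vinyl group should conjugate with the dipole, stabilize the separated molecule and lower its filled orbital. The forecaster argued that this conjugation would be largely interrupted at the transition state and that part of the stabilization would be paid back as barrier. The forecaster concluded that the ethyl member would have the lower barrier and that the gap would be of a size it named in advance.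

Unless the sentence names something else, read every energy as electronic energy at ωB97M-V/def2-TZVP on geometries from B3LYP-D3(BJ)/def2-SVP in the gas phase and every barrier as measured from the separated molecules. On the order of the two members, the blind forecast that the ethyl member would have the lower barrier holds: the barrier in electronic energy above the separated molecules at ωB97M-V/def2-TZVP//B3LYP-D3(BJ)/def2-SVP in the gas phase for the vinyl member, 0.5 kcal/mol, is higher than that for the ethyl member, -3.1 kcal/mol. The blind forecast of 2.0 kcal/mol for the gap by which the ethyl member would lie below the other, both barriers taken in electronic energy above the separated molecules at ωB97M-V/def2-TZVP//B3LYP-D3(BJ)/def2-SVP in the gas phase, came out 1.6 kcal/mol too small, which counts as a hit. In the calculation, the barrier in electronic energy above the separated molecules at ωB97M-V/def2-TZVP//B3LYP-D3(BJ)/def2-SVP in the gas phase of the vinyl member lies 3.6 kcal/mol above that of the ethyl member.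

For all that concerns charges and the progress of bonds, bond orders are Wiberg bond orders in the IAO basis and charges are IAO charges, at B3LYP-D3(BJ)/def2-SVP. The transition state is early in both members. The bonds to look at are C8-C2, at the changed atom, and its partner C1-C4. Across the two members, the mean share of their change in bond order that the two forming bonds have made at the transition state of the ethyl member, 17%, is smaller than that at the transition state of the vinyl member, 26%. Within the ethyl member, C1-C4 and C8-C2 are about equally far along at the transition state of the ethyl member. On how evenly the bonds change, the synchronicity at the transition state of the ethyl member, 0.95, is larger than that at the transition state of the vinyl member, 0.86. The step ends at the product `C=C[C@@H]1[C@@H](CO)[C@H](C)CN1C` and its ethyl counterpart `CC[C@@H]1[C@@H](CO)[C@H](C)CN1C`, and there the reaction energy in electronic energy between the separate, relaxed molecules of the two sides at ωB97M-V/def2-TZVP//B3LYP-D3(BJ)/def2-SVP in the gas phase for the ethyl member, -78.7 kcal/mol, is lower than that for the vinyl member, -70.6 kcal/mol.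

Charges at the transition state come next. On the alkene carbons, the two members are about the same in the charge on C2 and the charge on C4, all at the transition state. C8, the atom that carries the change, has -0.12 e on C8 at the transition state of the vinyl member and -0.14 e on C8 at the transition state of the ethyl member. At C1, the other end of the dipole, the charge on C1 at the transition state of the ethyl member, -0.32 e, is more negative than that at the transition state of the vinyl member, -0.26 e. Does the barrier go along with the charge on C1 in this pair?

In this pair the lower barrier in electronic energy above the separated molecules at ωB97M-V/def2-TZVP//B3LYP-D3(BJ)/def2-SVP in the gas phase goes with the more negative charge on C1 at the transition state.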